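`C1C[N+:1]([O-:2])=[CH:4]C1.C/[CH:3]=[CH:6]/C(F)(F)F>>C[C@@H:3]1[O:2][N:1]2CCC[C@@H:4]2[C@H:6]1C(F)(F)F`

`C1C[N+:1]([O-:2])=[CH:4]C1.C/[CH:3]=[CH:6]/CO>>C[C@H:3]1[O:2][N:1]2CCC[C@H:4]2[C@@H:6]1CO`

The two reactions drawn here belong to one class: read from left to right, each is a 1,3-dipolar cycloaddition of a nitrone to an alkene.

The same nitrone, a five-membered ring, reacts in the trifluoromethyl member and in the hydroxymethyl member. Its ring holds N1, C4 and three methylene carbons. N1 carries a formal positive charge and bears O2, which carries a formal negative charge, and N1 is double-bonded to C4, which bears one hydrogen. The partner in each member is an alkene whose double bond joins C3 and C6, and C3 bears a methyl group in both. Two new bonds form, C4-C6 and O2-C3, and no bond breaks. In the same step, C4-N1 drops to a single bond and C6-C3 drops to a single bond. The one change between the members is the group on C6. In the trifluoromethyl member, that group is a carbon carrying three fluorine atoms; in the hydroxymethyl member, it is a methylene carbon carrying a hydroxyl group. The group stands directly on C6, an atom that gains a bond in the reaction. Each product is a neutral bicycle: a new five-membered ring of C3, O2, N1, C4 and C6 shares N1 and C4 with the original ring.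

Two barriers that lie 1.0 kcal/mol or less apart count as too close to call; either member's barrier starts from the separated molecules; the level and the medium stay the same throughout: B3LYP-D3(BJ)/def2-SVP, in the gas phase; no structure is optimised anew for the other kind of energy: geometries and harmonic frequencies are those of B3LYP-D3(BJ)/def2-SVP; a free energy here means 298.15 K and an ideal gas at 1 atm for every molecule; two freely moving molecules have become one body at the saddle point, which trades translation and rotation for vibration, and the free energy counts this trade where the electronic energy does not.

In electronic energy, the trifluoromethyl member has a barrier of 4.5 kcal/mol and the hydroxymethyl member one of 8.7 kcal/mol; the gap is 4.2 kcal/mol, and the lower barrier is the trifluoromethyl member's.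

The barriers in free energy are 19.6 kcal/mol for the trifluoromethyl member and 23.3 kcal/mol for the hydroxymethyl member, a gap of 3.7 kcal/mol with the trifluoromethyl member as the lower.

The trifluoromethyl member's barrier moves by +15.1 kcal/mol from electronic energy to free energy, the hydroxymethyl member's by +14.6 kcal/mol; the gap, the hydroxymethyl member's barrier less the trifluoromethyl member's, goes from +4.2 kcal/mol to +3.7 kcal/mol: a move of 0.5 kcal/mol.

Over 211 counted pairs, made of 286 reactions of this class, the median size of a barrier's move is 14.6 kcal/mol, that of a gap's move 0.5 kcal/mol; 0.8 kcal/mol or less is the move of eight gaps in ten; counted over the 136 pairs whose gap is called in electronic energy: the same order in free energy in 116, the other order in none, too close to call in 20; this pair is one of those counted.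

When a further pair of the class is taken up, the gap in free energy is estimated as the gap in electronic energy, plus or minus 0.8 kcal/mol in eight cases of ten; against a gap's 0.5 kcal/mol, a barrier's own median move is 14.6 kcal/mol: twice as much or more; these numbers leave aside how near the harmonic treatment comes to the truth.

Worked on this pair: a move of 0.5 kcal/mol, within the allowance of 0.8 kcal/mol; the order of the two holds, with the trifluoromethyl member the lower in electronic energy as in free energy.

How often such an estimate holds was counted on some computed cases of the class; for further cases it may hold less often.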